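On seeing the two structures, the forecaster thought of a ring closure in which both new bonds would be made in a single transition state. The molecules are `[CH2:3]=[CH:2][C:9](=[CH2:4])F` and `C/[CH:7]=[CH:5]/C=O`, and partner A is `[CH2:3]=[CH:2][C:9](=[CH2:4])F`, which bears C2, C3, C4 and C9, and partner B is `C/[CH:7]=[CH:5]/C=O`, which bears C5 and C7. As drawn, C3 and C4 are the two methylene ends of the four-carbon chain of partner A, and C9 carries the fluorine. In partner B, C7 carries the methyl group and C5 carries the aldehyde group. Two bonds form, C3-C7 and C4-C5, and the product `C[C@@H]1CC=C(F)C[C@H]1C=O` holds a ring of six carbon atoms.

Which of the two new bonds would be the shorter at the saddle point? The forecaster reasoned that the aldehyde group would pull electron density away from C7. It reasoned that C7 should therefore be the stronger acceptor, so that C3-C7 should be the shorter contact. The forecaster thought that the methyl group on C7 would get in the way of the approaching methylene end, and that this would stretch C3-C7 somewhat. The difference between the two lengths was therefore expected to be clear but not extreme. The fluorine on C9 was thought to give through its lone pairs and to take through its bond to carbon, and the forecaster judged that it would leave the direction of the difference unchanged.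

How high would the barrier be? The forecaster argued that the aldehyde group next to the reacting double bond should bring the barrier down against a plain alkene. It reasoned that the methyl group on the reacting carbon would push it up again, and that the exo arrangement would forgo a helping contact. The effect of the fluorine on the barrier was expected to be small. From these opposing influences the forecaster concluded that the barrier should be of middling height.

Where along the path would the saddle point lie? The forecaster pictured a carbon framework partly bent out of its flat shape and double bonds partly shifted, with the new bonds expected to be still long. It concluded that the transition state should be central.

Now the geometry. The reacting atoms form a ring of six atoms at the transition state, in the exo arrangement, with the aldehyde carbonyl group s-cis to the reacting double bond beside it. The optimised structure has C3-C7 at 2.04 Å at the transition state. For this contact, the forecast of 2.20 Å for C3-C7 was 0.16 Å too long.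

The other new bond joins the methylene end next to the fluorine-bearing carbon to the carbon that carries the aldehyde group. At the saddle point the calculation finds C4-C5 at 2.49 Å. The forecast of 2.38 Å for C4-C5 was 0.11 Å too short, which counts as a hit. Side by side, C4-C5 at the transition state, 2.49 Å, is longer than C3-C7, 2.04 Å.

The height of the climb needs a convention. In what comes next, energies are given in electronic energy at M06-2X/def2-TZVP//B3LYP-D3(BJ)/def2-SVP in the gas phase, unless something else is named, and a barrier is counted from the separated molecules. The distortion of the two partners and their interaction can be set against each other at the level of the geometry: the 20.3 kcal/mol of electronic energy to distort partner A, the 13.9 kcal/mol of electronic energy to distort partner B and the electronic interaction energy of -19.9 kcal/mol between them add up to the barrier of 14.3 kcal/mol in electronic energy above the separated molecules at B3LYP-D3(BJ)/def2-SVP in the gas phase. With the energy refined on the same geometry, the computed result is a barrier in electronic energy above the separated molecules at M06-2X/def2-TZVP//B3LYP-D3(BJ)/def2-SVP in the gas phase that comes to 20.0 kcal/mol. As to that height, the blind forecast of 21.0 kcal/mol for the barrier in electronic energy above the separated molecules at M06-2X/def2-TZVP//B3LYP-D3(BJ)/def2-SVP in the gas phase was 1.0 kcal/mol too high, which counts as a hit.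

How far have the bonds come at the saddle point? A word on the measure: by bond order is meant the Wiberg bond order in the IAO basis, by charge the IAO charge, at B3LYP-D3(BJ)/def2-SVP. Bond by bond, C3-C7 has made 47% of its change in bond order at the transition state, and C4-C5 has made 27% of its change in bond order. On average the two forming bonds stand at 37% of their change in bond order. On the place of the saddle point along the path, the blind forecast that the transition state would be central does not hold: the saddle point is early.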